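`C1CC1[B:5](C1CC1)[C@H:7]1[CH:1]=[CH:6][CH:8]=[CH:3]1`

Read as drawn, boron B5 carries two cyclopropyl groups and stands on C7, the one saturated carbon of a five-membered ring. C7 has C1 and C3 as its ring neighbours, and the ring holds two double bonds, C1-C6 and C8-C3, joined through the single bond C6-C8. The reaction as drawn is `C1CC1[B:5](C1CC1)[C@H:7]1[CH:1]=[CH:6][CH:8]=[CH:3]1>>C1CC1[B:5](C1CC1)[C@H:1]1[CH:6]=[CH:8][CH:3]=[CH:7]1`.

The step drawn here, read from left to right, is a [1,5]-sigmatropic shift of a boryl group around a cyclopentadiene ring. The molecules on the two sides of this step are the same, though atoms have changed places: the step is degenerate.

Boron passes from C7 to C1: B5-C1 forms and B5-C7 breaks. C1-C6 and C8-C3 each drop to a single bond, while C7-C3 and C6-C8 each rise to a double bond.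

From these structures one would look to the empty p orbital on boron. The forecaster reasoned that boron would bridge C7 and C1 in the transition structure. It reasoned that the vacant orbital could interact with the diene pi system, and that boron could stay bonded to both carbons at once. The two cyclopropyl groups were expected to temper the electrophilicity of boron and to raise the barrier a little. The forecaster concluded that the shift should cost less energy than a hydrogen shift in the parent diene. The forecaster reasoned that two sides made of one compound should lie level in energy.

How high the saddle point lies is a question for the calculation. As a convention for all that comes next, the level is ωB97M-V/def2-TZVP//B3LYP-D3(BJ)/def2-SVP in the gas phase and the energies are given in electronic energy, unless something else is named; a barrier is counted from the reactant at its lowest located minimum. On that footing the calculation gives a barrier of 7.2 kcal/mol in electronic energy above the reactant at its lowest located minimum at ωB97M-V/def2-TZVP//B3LYP-D3(BJ)/def2-SVP in the gas phase. The blind forecast of 12.0 kcal/mol for the barrier in electronic energy above the reactant at its lowest located minimum at ωB97M-V/def2-TZVP//B3LYP-D3(BJ)/def2-SVP in the gas phase came out 4.8 kcal/mol too high.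

The starting point of the count deserves a separate look. The path has a minimum at its reactant end, and a count can begin there. Such a count yields a barrier of 7.2 kcal/mol in electronic energy above the minimum at the reactant end of the path at ωB97M-V/def2-TZVP//B3LYP-D3(BJ)/def2-SVP in the gas phase.

The saddle point and its two minima can also be kept while the energy method changes. The barrier in electronic energy above the reactant at its lowest located minimum in the gas phase, always with the saddle point and the minima on both sides as optimised at B3LYP-D3(BJ)/def2-SVP, comes to 7.3 kcal/mol at B3LYP-D3(BJ)/def2-SVP, 6.5 kcal/mol at M06-2X/6-311+G(d,p), 5.5 kcal/mol at PBE0-D3(BJ)/def2-TZVP and 7.2 kcal/mol at ωB97M-V/def2-TZVP. Two of these values can be read as shifts against the method that supplied the geometries. Set against B3LYP-D3(BJ)/def2-SVP, M06-2X/6-311+G(d,p)//B3LYP-D3(BJ)/def2-SVP moves the barrier, counted from the reactant at its lowest located minimum, by 0.8 kcal/mol, which counts as about the same, both in electronic energy in the gas phase. In the other comparison, set against B3LYP-D3(BJ)/def2-SVP, PBE0-D3(BJ)/def2-TZVP//B3LYP-D3(BJ)/def2-SVP lowers the barrier, counted from the reactant at its lowest located minimum, by 1.8 kcal/mol, both in electronic energy in the gas phase.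

Four continuum treatments of a solvent remain, in two pairs. The first pair shares one solvent. Going from the gas phase to a conductor-like polarizable continuum model of acetonitrile at B3LYP-D3(BJ)/def2-SVP, in electronic energy, moves the barrier, counted from the reactant at its lowest located minimum, by 0.1 kcal/mol, which counts as about the same, and going from the gas phase to the SMD (solvation model based on density) continuum model of acetonitrile at B3LYP-D3(BJ)/def2-SVP, in electronic energy, moves the barrier, counted from the reactant at its lowest located minimum, by 0.2 kcal/mol, which counts as about the same. The second pair shares another. Going from the gas phase to a conductor-like polarizable continuum model of toluene at B3LYP-D3(BJ)/def2-SVP, in electronic energy, moves the barrier, counted from the reactant at its lowest located minimum, by 0.1 kcal/mol, which counts as about the same, and going from the gas phase to the SMD (solvation model based on density) continuum model of toluene at B3LYP-D3(BJ)/def2-SVP, in electronic energy, moves the barrier, counted from the reactant at its lowest located minimum, by 0.1 kcal/mol, which counts as about the same.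

The step leads back to its own compound. The path ends with a reaction energy of 0.0 kcal/mol in electronic energy between the minima at the two ends of the path at ωB97M-V/def2-TZVP//B3LYP-D3(BJ)/def2-SVP in the gas phase. Its ends also show a reaction energy of 0.0 kcal/mol in electronic energy between the minima at the two ends of the path at B3LYP-D3(BJ)/def2-SVP in the gas phase. The two sides give a reaction energy of 0.0 kcal/mol in electronic energy between the separate, relaxed molecules of the two sides at ωB97M-V/def2-TZVP//B3LYP-D3(BJ)/def2-SVP in the gas phase. The blind forecast of 0.0 kcal/mol for the reaction energy in electronic energy between the separate, relaxed molecules of the two sides at ωB97M-V/def2-TZVP//B3LYP-D3(BJ)/def2-SVP in the gas phase came out exactly right, which counts as a hit.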